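`CCC[C:1](=[CH2:8])[N-:4][N+:6]#[C:3]C`

The bonds to account for are C3-C8, N4-C1, C3-N6 and C1-C8, all in this one step: `CCC[C:1](=[CH2:8])[N-:4][N+:6]#[C:3]C>>CCC[C:1]1=[N:4][N:6]=[C:3](C)[CH2:8]1`. As drawn, from left to right, this step is a 1,5-electrocyclisation of an N-vinyl nitrile imine.

The reactant `[CH2:8]=[C:1](CCC)[N-:4][N+:6]#[C:3]C` carries a chain of five atoms that runs C8, C1, N4, N6, C3. C8 is a terminal methylene carbon, double-bonded to C1. C1 bears the propyl group and a single bond to N4. N4 carries the formal negative charge and N6 the formal positive charge, and these two nitrogens are joined by a single bond in both drawings. N6 is triple-bonded to C3, and C3 bears the methyl group. The two ends of the chain are C8 and C3, and nothing joins them as drawn.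

C3-C8 forms, and it is the one new bond between atoms that stand apart in the reactant. C1-C8 drops to a single bond. N4-C1 rises to a double bond. C3-N6 goes from triple to double as drawn. No bond is drawn as broken, no atom leaves and no hydrogen moves, so reactant and product are isomers.

What is new in the product `CCC[C:1]1=[N:4][N:6]=[C:3](C)[CH2:8]1` is a five-membered ring of C1, N4, N6, C3 and C8, with no formal charge left on either nitrogen. C8 is now a ring methylene between C1 and C3, and it still bears its two hydrogens.

Gas phase, electronic energies, barriers from the reactant at its lowest located minimum; the geometries come from B3LYP-D3(BJ)/def2-SVP. At B3LYP-D3(BJ)/def2-SVP this step's barrier is 18.1 kcal/mol, at ωB97M-V/def2-TZVP 14.7 kcal/mol: a move by -3.4 kcal/mol. The class's own record, 99 steps computed alike: a median move of -3.3 kcal/mol, eight of ten from -4.6 kcal/mol to -2.9 kcal/mol: this step lies inside that span. Add the class's median to a barrier at B3LYP-D3(BJ)/def2-SVP: in eight of ten or more of these steps the sum lay within 1.3 kcal/mol of the barrier at ωB97M-V/def2-TZVP; on a next step of the class allow for as much. On this step itself 18.1 kcal/mol with the median added gives 14.8 kcal/mol, 0.1 kcal/mol from the 14.7 kcal/mol at ωB97M-V/def2-TZVP: within that allowance; without the median added the miss is 3.4 kcal/mol; this step is itself among the 99 steps counted.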